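A: The forecaster could see the structures, the bonds that change, the level and the medium, and it could see no number from the calculation. The drawing in front of it was `C/[C:6]([CH3:7])=[CH:8]/[CH:1]=[N:5]/c1ccco1>>C[C:6](=[CH2:7])/[CH:8]=[CH:1]\[NH:5]c1ccco1`.

B: What kind of step is that?

A: The step drawn here, read from left to right, is a [1,5] sigmatropic shift of hydrogen from a methyl group, cis to the imine carbon and facing the lone pair of nitrogen, to the nitrogen of a 1-azadiene, giving a dienamine.

B: Walk me through the atoms, by their labels.

A: The methyl carbon C7 carries H7 and stands on C6, which bears a second methyl group as well. C6 is double-bonded to C8, C8 is joined to C1, and C1 is double-bonded to N5. N5 carries the furan ring.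

B: What has to change on the way to the right-hand side?

A: The H7-C7 bond breaks and the H7-N5 bond forms. C7-C6 rises to a double bond, and C8-C1 rises to a double bond. C6-C8 drops to a single bond, and C1-N5 drops to a single bond. On the product side C7 is a methylene end and N5 carries the former H7 beside the furan ring.

B: From that alone, how would one reach a barrier?

A: The forecaster reasoned that nitrogen at the end of the chain should bring the barrier a little below that of an all-carbon chain. It reasoned that the lone pair on N5 and the polarity of the imine would make H7 more proton-like. The forecaster thought that this would stabilize the partly formed bond to N5.

B: And the look of the transition state?

A: The forecaster judged the step to be close to thermoneutral. It concluded that the transition state should be central with H7 roughly midway between C7 and N5.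

B: Did it tell the two distances apart?

A: The forecaster expected H7-N5 to be slightly shorter than H7-C7 at that point, because a nitrogen-hydrogen bond should be shorter than a carbon-hydrogen bond.

B: Over to the calculation, then. Is the structure between the two ends a true saddle point?

A: The optimised structure has a single imaginary frequency of 1768i cm-1. Of the stretching of the two forming and breaking bonds in the imaginary mode, H7-N5 makes up 51%.

B: Start with the carbon side. How far apart do H7 and C7 get?

A: The path starts from an H7-C7 distance of 1.10 Å at the reactant end of the path and passes through an H7-C7 distance of 1.43 Å at the transition state. The forecast of 1.38 Å for H7-C7 was 0.05 Å too short, which counts as a hit.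

B: The nitrogen side?

A: The path closes on an H7-N5 distance of 1.01 Å at the product end of the path, and the saddle point carries an H7-N5 distance of 1.30 Å at the transition state. The forecast of 1.32 Å for H7-N5 was 0.02 Å too long, which counts as a hit.

B: Now the energies. How high does the step go?

A: Unless something else is named, an energy here is a free energy (low modes after Grimme, 1 atm) at ωB97M-V/def2-TZVP on geometries from B3LYP-D3(BJ)/def2-SVP in the gas phase and a barrier is counted from the minimum at the reactant end of the path. For the whole step the calculation gives a reaction energy that comes to 6.5 kcal/mol in free energy (low modes after Grimme, 1 atm) between the minima at the two ends of the path at ωB97M-V/def2-TZVP//B3LYP-D3(BJ)/def2-SVP in the gas phase. At this level and between these minima, the step is more uphill than the forecaster's guess of close to thermoneutral. The climb itself comes out as a barrier that comes to 28.4 kcal/mol in free energy (low modes after Grimme, 1 atm) above the minimum at the reactant end of the path at ωB97M-V/def2-TZVP//B3LYP-D3(BJ)/def2-SVP in the gas phase. The blind forecast of 32.0 kcal/mol for the barrier in free energy (low modes after Grimme, 1 atm) above the minimum at the reactant end of the path at ωB97M-V/def2-TZVP//B3LYP-D3(BJ)/def2-SVP in the gas phase was 3.6 kcal/mol too high.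

B: What do the bonds look like at the top?

A: The bond orders are of Wiberg's kind, in the IAO basis and the charges are IAO charges, at B3LYP-D3(BJ)/def2-SVP. The two bonds to H7 show a bond order of 0.46 for H7-N5 at the transition state and a bond order of 0.42 for H7-C7.

B: And the heavy-atom chain?

A: The chain shows a bond order of 1.35 for C7-C6 and a bond order of 1.40 for C8-C1. Beside them stand a bond order of 1.39 for C6-C8 and a bond order of 1.41 for C1-N5.

B: How far has each of the two bonds to H7 come?

A: H7-N5 has covered 52% of the way to its product bond order, and H7-C7 has covered 56% of the way to its product bond order. On average the two forming and breaking bonds stand at 54% of their change in bond order. The same structure has a synchronicity of 0.96 at the transition state. At the transition state, H7-C7 and H7-N5 are about equally far along, and along the path the bonds change in one stage.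

B: Where, then, does the transition state stand on the path?

A: The blind forecast that the transition state would be central holds: the transition state is central.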